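What barrier does this step have in each of the two calculations, and what do I allow for on a next step of its kind?

Start with the structures as drawn: `[N-:8]=[N+:2]=[O:7].CC(=O)OC[C:9]1=[CH:1]CCC1>>CC(=O)OC[C@:9]12CCC[C@H:1]1[N:8]=[N:2][O:7]2`.

The step drawn here, read from left to right, is a 1,3-dipolar cycloaddition of nitrous oxide to an alkene.

Take the alkene `CC(=O)OC[C:9]1=[CH:1]CCC1` next. It is a five-membered carbocycle with one double bond, C9-C1. C9 carries a methylene group that bears the acetate ester through its oxygen, and its other ring neighbour is a methylene. C1 carries one hydrogen and a ring methylene. Nitrous oxide `[N-:8]=[N+:2]=[O:7]` is an open chain of three atoms, N8, N2 and O7, with the formal negative charge on the end atom N8 and the formal positive charge on the central atom N2. O7, at the other end, is uncharged.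

O7 attaches to the substituted carbon C9, and N8 attaches to C1: the bonds O7-C9 and N8-C1 form. C9-C1 drops to a single bond, and O7-N2 drops to a single bond. The product `CC(=O)OC[C@:9]12CCC[C@H:1]1[N:8]=[N:2][O:7]2` has a new five-membered ring of C9, C1, N8, N2 and O7, fused to the carbocycle at C9-C1 and free of formal charges.

Counted from the separated molecules: electronic energies, gas phase, geometries from B3LYP-D3(BJ)/def2-SVP throughout.

The barrier of this step: 25.8 kcal/mol at B3LYP/def2-SVP; 19.5 kcal/mol at B3LYP-D3(BJ)/def2-SVP; the move, -6.3 kcal/mol.

The 79 steps of its class computed alike show -5.7 kcal/mol in the median for that change, eight of ten between -6.5 kcal/mol and -4.7 kcal/mol: this step lies inside that span.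

What carries over to a next step computed alike is the barrier at B3LYP/def2-SVP plus the class's median, with an allowance of 1.0 kcal/mol, as an estimate of the barrier at B3LYP-D3(BJ)/def2-SVP: in the class itself that held for eight of ten or more of the steps.

This step itself: 25.8 kcal/mol at B3LYP/def2-SVP against 19.5 kcal/mol at B3LYP-D3(BJ)/def2-SVP, 6.3 kcal/mol apart; with the median added 20.1 kcal/mol, 0.6 kcal/mol apart: within the allowance.

This step belongs to the 79 steps counted.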